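`CO/[CH:4]=[CH:7]/[CH:8]=[CH:3]/C.O=C/[CH:2]=[CH:1]/Cl`

Let us begin with what the drawings give us. Each diene has a methyl group on C3 at one end of its four-carbon chain and a second group on C4 at the other end. The partner in both reactions is `O=C/[CH:2]=[CH:1]/Cl`, with the aldehyde group on C2 and a chlorine on C1. We write the methoxy member's diene as `C/[CH:3]=[CH:8]/[CH:7]=[CH:4]/OC` and the chloro member's diene as `C/[CH:3]=[CH:8]/[CH:7]=[CH:4]/Cl`: on C4 the one carries a methoxy group and the other a chlorine, and everything else on the board stays as it is.

Now we mark what has to happen. C3-C1 forms and C4-C2 forms, C8-C7 rises to a double bond, and C3-C8, C7-C4 and C1-C2 each drop to a single bond. The product in each case is a ring of six carbons. The varied group stands directly on a reacting atom, C4, which takes on one of the two new bonds. C3 and its methyl group lie at the far end of the diene and are common to both members.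

What should a change at that position do? The forecaster reasoned that the comparison would come down to how well the group on C4 feeds electrons into the diene. The forecaster judged a methoxy group to be a strong lone-pair donor into the conjugated chain. The forecaster thought that chlorine would offer poor overlap with the carbon framework, and it assumed that an inductive pull would compete with donation. The forecaster concluded that the methoxy member would have the lower barrier, and it guessed a size for the gap between the two.

What follows is electronic energy at ωB97M-V/def2-TZVP on geometries from B3LYP-D3(BJ)/def2-SVP in the gas phase wherever nothing else is named, with each barrier counted from the separated molecules. As for the direction of the effect, the blind forecast that the methoxy member would have the lower barrier holds: the barrier in electronic energy above the separated molecules at ωB97M-V/def2-TZVP//B3LYP-D3(BJ)/def2-SVP in the gas phase for the chloro member, 17.8 kcal/mol, is higher than that for the methoxy member, 15.8 kcal/mol. The blind forecast of 4.0 kcal/mol for the gap by which the methoxy member would lie below the other, both barriers taken in electronic energy above the separated molecules at ωB97M-V/def2-TZVP//B3LYP-D3(BJ)/def2-SVP in the gas phase, came out 2.0 kcal/mol too large, which counts as a hit. The barrier in electronic energy above the separated molecules at ωB97M-V/def2-TZVP//B3LYP-D3(BJ)/def2-SVP in the gas phase of the chloro member lies 2.0 kcal/mol above that of the methoxy member.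

We now go to the two saddle points and take the bonds one at a time. The bond on the varied carbon is C4-C2, and its partner at the other end of the diene is C3-C1. How far has each of them come? The bond orders are of Wiberg's kind, in the IAO basis and the charges are IAO charges, at B3LYP-D3(BJ)/def2-SVP. At the transition state of the methoxy member, C4-C2 is less advanced than C3-C1, and C3-C1 is further along than C4-C2 at the transition state of the chloro member.

How evenly do the two bonds change within each member? The synchronicity at the transition state of the chloro member, 0.75, is larger than that at the transition state of the methoxy member, 0.58.

Then the charges, which we read member against member. We start at the carbon that carries the varied group: the charge on C4 at the transition state of the methoxy member, 0.11 e, is more positive than that at the transition state of the chloro member, -0.12 e. Across the new bond sits C2, and the charge on C2 at the transition state of the chloro member, -0.21 e, is more positive than that at the transition state of the methoxy member, -0.25 e. The remaining quantities come as one: the two members are about the same in the mean share of their change in bond order that the two forming bonds have made, the charge on C3 and the charge on C1, all at the transition state. The transition state is early in both members.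

Where does the step end? The reaction energy in electronic energy between the separate, relaxed molecules of the two sides at ωB97M-V/def2-TZVP//B3LYP-D3(BJ)/def2-SVP in the gas phase for the chloro member, -43.9 kcal/mol, is lower than that for the methoxy member, -39.7 kcal/mol. We close on the barriers again: the barrier in electronic energy above the separated molecules at B3LYP-D3(BJ)/def2-SVP in the gas phase for the chloro member, 10.3 kcal/mol, is higher than that for the methoxy member, 8.5 kcal/mol.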